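Start with what the forecaster could see, and what it could not. It had the drawn structures, the list of bonds that change, the level and the medium. It had no energy, no length and no bond order from the calculation. Put yourself in that seat for a moment.

The reactant is `C[CH2:6][CH:9]([N+](=O)[O-])[OH:7]`. Look at C9: it carries the ethyl group through C6, the nitro group, one hydrogen, and the hydroxyl oxygen O7, which bears H7. The products are ethane, `C[CH3:6]`, and the nitro-substituted aldehyde `O=[N+]([O-])[CH:9]=[O:7]`. What has to happen? H7-O7 breaks. C6-C9 breaks. C6-H7 forms. C9-O7 rises to a double bond. Trace the reacting atoms, H7, O7, C9 and C6, and you see that they close a ring of four atoms at the transition state.

How did the forecaster get from there to a barrier? The forecaster reasoned that a four-membered cyclic arrangement of this kind should be intrinsically costly to reach. It thought that the nitro group on C9 would pull electron density away, and that this would make H7 more acidic. It reasoned further that C6-C9 would polarise toward an ethyl fragment of carbanion-like character, so that H7 would land on C6 as a proton. The forecaster argued also that the new carbonyl group would be conjugated with the nitro group, which should help the product side, though it was probably mistaken to expect such help, since two acceptors joined directly tend to destabilise each other. Both effects, it thought, would take something off the barrier expected for a plain secondary alcohol.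

And the geometry? The forecaster expected C6-C9 to be stretched a good way at the saddle point, since it thought that the ethyl fragment would have to be free enough to accept the hydrogen. It expected H7-O7 to be only moderately elongated, because it pictured the proton transfer trailing the heavy-atom motion. The forecaster judged that the bonds would be roughly midway in their change, and it guessed a central transition state.

Now turn to the calculation, and begin with geometry, as you always do. Take the carbon-carbon bond. The optimised structures have C6-C9 at 1.53 Å at the reactant end of the path and C6-C9 at 1.92 Å at the transition state. On that distance, the forecast of 2.15 Å for C6-C9 came out 0.23 Å too long.

What about the hydroxyl bond? You find H7-O7 at 0.97 Å at the reactant end of the path and H7-O7 at 1.39 Å at the transition state. The forecast of 1.30 Å for H7-O7 came out 0.09 Å too short, which counts as a hit. The new bond to carbon stands beside it, with C6-H7 at 1.33 Å and C6-H7 at 1.10 Å at the product end of the path.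

How high is the saddle point? A convention is needed before any energy: what follows is electronic energy at ωB97M-V/def2-TZVP on geometries from B3LYP-D3(BJ)/def2-SVP in the gas phase wherever nothing else is named, with each barrier counted from the minimum at the reactant end of the path. You can check how the answer depends on the functional: the barrier in electronic energy above the minimum at the reactant end of the path in the gas phase, always with the saddle point and the minima on both sides as optimised at B3LYP-D3(BJ)/def2-SVP, comes to 93.1 kcal/mol at B3LYP-D3(BJ)/def2-SVP, 95.7 kcal/mol at M06-2X/def2-TZVP and 95.1 kcal/mol at ωB97M-V/def2-TZVP. For the height of the climb, then, the blind forecast of 68.0 kcal/mol for the barrier in electronic energy above the minimum at the reactant end of the path at ωB97M-V/def2-TZVP//B3LYP-D3(BJ)/def2-SVP in the gas phase came out 27.1 kcal/mol too low. The other end of the path lies at a reaction energy in electronic energy between the minima at the two ends of the path at ωB97M-V/def2-TZVP//B3LYP-D3(BJ)/def2-SVP in the gas phase that comes to 21.6 kcal/mol.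

Lengths tell you where the atoms are; how far has each bond come electronically? One definition first: by bond order is meant the Wiberg bond order in the IAO basis, by charge the IAO charge, at B3LYP-D3(BJ)/def2-SVP. Go through the three bonds in turn. H7-O7 has made 77% of its change in bond order at the transition state. C6-C9 has made 48% of its change in bond order. C6-H7 has made 32% of its change in bond order. For the two bonds to the migrating hydrogen, H7-O7 is further along than C6-H7 at the transition state. The guess that the proton transfer would trail the heavy-atom motion does not hold for H7-O7, which is ahead of C6-C9, though C6-H7 does lag. The carbonyl bond in the making shows a C9-O7 bond order of 1.31 at the transition state. Averaging over the ring, the three forming and breaking bonds have made 52% of their change in bond order on average, and the analysis assigns a synchronicity of 0.77 at the transition state. Follow the whole path and along the path the bonds change in one stage.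

Where on the path does that put the saddle point? The blind forecast that the transition state would be central holds: this is a central transition state.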